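The forecaster could see the two drawn molecules, the product, the list of bonds that change, the level of theory and the medium; it could see no computed energy, length or charge. The labelled reaction is `COC(=O)[CH:9]=[N+:2]=[N-:3].CC(=O)[C:6]#[CH:1]>>COC(=O)[C@@H:9]1[N:2]=[N:3][C:6](C(C)=O)=[CH:1]1`. To name the two molecules: partner A is `COC(=O)[CH:9]=[N+:2]=[N-:3]`, which bears N2, N3 and C9, and partner B is `[CH:1]#[C:6]C(C)=O`, which bears C1 and C6. In partner A the carbon C9 bears the methyl ester group and one hydrogen, and it is drawn with a double bond to N2, which carries the formal positive charge; N3, the terminal nitrogen, carries the formal negative charge. In partner B the triple bond joins C1, which bears a hydrogen, and C6, which bears the acetyl group. Two bonds form, C9-C1 and N3-C6, so a ring closes. In the product this ring contains C9, N2, N3, C6 and C1. As drawn, C9-N2 drops to a single bond, while the triple bond C1-C6 of partner B is drawn as a double bond in the product; N2-N3 is drawn as a double bond on both sides, though its computed bond order falls.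

From these structures the forecaster reasoned that both new bonds would close in a single transition state. It thought of C9 as the nucleophilic end of partner A. The forecaster argued that the acetyl group on C6 should draw electron density away and should leave C1 the more electrophilic carbon of the triple bond. The contact between C9 and C1 was therefore expected to carry the main electronic demand, and that bond was expected to be the more developed of the two at the saddle point. The nitrogen-carbon contact should then, in the forecaster's view, remain clearly the longer one. On the barrier, the forecaster reasoned that the ester group on C9 should take away some nucleophilicity and should raise the climb. It thought that the acetyl group would compensate through a lower acceptor orbital on the triple bond. The forecaster assumed that the exchange of two pi bonds for two sigma bonds would release much energy. A transition state with long forming bonds that still looked like the starting molecules was expected for that reason.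

The geometry of the saddle point comes before any energy. The reacting atoms form a ring of five atoms there, and the optimised structure has a C9-C1 distance of 2.10 Å at the transition state. For this carbon-carbon contact, the forecast of 2.20 Å for C9-C1 came out 0.10 Å too long, which counts as a hit. The other closing contact appears with an N3-C6 distance of 2.43 Å. The forecast of 2.62 Å for N3-C6 came out 0.19 Å too long. For reference, the finished ring shows a C9-C1 distance of 1.49 Å at the product end of the path and an N3-C6 distance of 1.43 Å.

How far the electrons have moved is a separate question from the distances, and it needs a convention: by bond order is meant the Wiberg bond order in the IAO basis, by charge the IAO charge, at B3LYP-D3(BJ)/def2-SVP. On that scale the saddle point has C9-C1 with a bond order of 0.38 at the transition state and N3-C6 with a bond order of 0.21. Expressed as progress, C9-C1 has made 36% of its change in bond order, and N3-C6 has made 20% of its change in bond order. The three bonds that give up order stand at C9-N2 with a bond order of 1.23, C1-C6 with a bond order of 2.48 and N2-N3 with a bond order of 2.36. Over both closing contacts, the two forming bonds have made 28% of their change in bond order on average. Regarding the place of the saddle point on the path, the blind forecast that the transition state would be early holds: the saddle point is early.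

Charge has also moved between the molecules: partner A has given up 0.15 e of charge at the transition state, and partner B has taken up 0.15 e of charge at the transition state.

The energies remain, and they too need a convention: barriers are counted from the separated molecules; unless something else is named they are given in electronic energy, in the gas phase, at M06-2X/def2-TZVP//B3LYP-D3(BJ)/def2-SVP. The ring closure comes with a reaction energy of -45.9 kcal/mol in electronic energy between the separate, relaxed molecules of the two sides at M06-2X/def2-TZVP//B3LYP-D3(BJ)/def2-SVP in the gas phase. At the level of the geometry, the climb can be split into the cost of deforming each molecule and what their contact returns: the 18.3 kcal/mol of electronic energy to distort partner A, the 8.2 kcal/mol of electronic energy to distort partner B and the electronic interaction energy of -16.0 kcal/mol between them add up to the barrier of 10.5 kcal/mol in electronic energy above the separated molecules at B3LYP-D3(BJ)/def2-SVP in the gas phase. The single-point energy on the same geometry yields a 15.9 kcal/mol barrier in electronic energy above the separated molecules at M06-2X/def2-TZVP//B3LYP-D3(BJ)/def2-SVP in the gas phase. Set against this value, the blind forecast of 13.5 kcal/mol for the barrier in electronic energy above the separated molecules at M06-2X/def2-TZVP//B3LYP-D3(BJ)/def2-SVP in the gas phase came out 2.4 kcal/mol too low.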